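The question is how high the barrier of the step `CC(=O)[N-:6]/[N+:2](C)=[N:3]/C.FC[C:5]#[CH:7]>>CC(=O)[N:6]1[N:2](C)[N:3](C)[C:5](CF)=[CH:7]1` is, and what that height depends on. N6 carries the acetyl group and the negative charge as drawn. N2 carries a methyl group and the positive charge, and N3 carries the other methyl group. On the alkyne, C5 bears the fluoromethyl group and C7 bears a hydrogen. N3-C5 and N6-C7 are the new bonds, N3-N2 drops to a single bond, and C5-C7 drops from a triple to a double bond. The product contains a five-membered ring.

The step drawn here, read from left to right, is a 1,3-dipolar cycloaddition of an azimine to an alkyne.

The forecaster reasoned that the acetyl group would stabilise the dipole and make it less reactive. It reasoned that bending the alkyne would add to the barrier as well. For the energy of the whole step, the forecaster reasoned that two new nitrogen-carbon single bonds would replace two weak pi bonds. Relief of the charge separation should also help, and the step should be clearly downhill. The forecaster expected lone-pair repulsion along the three saturated nitrogens of the ring to reduce the energy released.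

What follows is electronic energy at ωB97M-V/def2-TZVP on geometries from B3LYP-D3(BJ)/def2-SVP in the gas phase wherever nothing else is named, with each barrier counted from the separated molecules. The calculation gives a 10.5 kcal/mol barrier in electronic energy above the separated molecules at ωB97M-V/def2-TZVP//B3LYP-D3(BJ)/def2-SVP in the gas phase. The blind forecast of 13.0 kcal/mol for the barrier in electronic energy above the separated molecules at ωB97M-V/def2-TZVP//B3LYP-D3(BJ)/def2-SVP in the gas phase was 2.5 kcal/mol too high.

The same saddle point can be quoted in other kinds of energy. The first step along that line is an 11.8 kcal/mol barrier in electronic energy with zero-point energy above the separated molecules at ωB97M-V/def2-TZVP//B3LYP-D3(BJ)/def2-SVP in the gas phase. The enthalpy of activation is the difference in enthalpy between the transition state and the reactants, which includes the thermal energy of their motions and the pressure-volume term. Next in line stands an 11.1 kcal/mol barrier in enthalpy above the separated molecules at ωB97M-V/def2-TZVP//B3LYP-D3(BJ)/def2-SVP in the gas phase. The free energy then shows a 25.3 kcal/mol barrier in free energy (harmonic, 1 atm) above the separated molecules at ωB97M-V/def2-TZVP//B3LYP-D3(BJ)/def2-SVP in the gas phase. A different treatment of the low modes leads to a 25.2 kcal/mol barrier in free energy (low modes after Grimme, 1 atm) above the separated molecules at ωB97M-V/def2-TZVP//B3LYP-D3(BJ)/def2-SVP in the gas phase. A change of standard state leads to a 23.4 kcal/mol barrier in free energy (harmonic, 1 M) above the separated molecules at ωB97M-V/def2-TZVP//B3LYP-D3(BJ)/def2-SVP in the gas phase, and with both changes made there is a 23.3 kcal/mol barrier in free energy (low modes after Grimme, 1 M) above the separated molecules at ωB97M-V/def2-TZVP//B3LYP-D3(BJ)/def2-SVP in the gas phase.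

The count can also start from the complex that the two molecules form. From this zero the climb amounts to a 17.2 kcal/mol barrier in electronic energy above the complex of the two partners at ωB97M-V/def2-TZVP//B3LYP-D3(BJ)/def2-SVP in the gas phase. The same zero yields a 21.0 kcal/mol barrier in free energy (harmonic, 1 atm) above the complex of the two partners at ωB97M-V/def2-TZVP//B3LYP-D3(BJ)/def2-SVP in the gas phase. The two zeros can also be compared at the level that supplied the geometries. Counted from the complex of the two partners the barrier in electronic energy at B3LYP-D3(BJ)/def2-SVP in the gas phase is 9.3 kcal/mol higher than counted from the separated molecules. Keep basis-set superposition in mind: with a double-zeta basis, partners that sit close use each other's basis functions, so the complex and the saddle point both come out a few kcal/mol too low relative to the separated molecules.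

The last question is where the step leads. The path ends with a reaction energy of -49.1 kcal/mol in electronic energy between the minima at the two ends of the path at ωB97M-V/def2-TZVP//B3LYP-D3(BJ)/def2-SVP in the gas phase. The path also carries a reaction energy of -49.3 kcal/mol in electronic energy between the minima at the two ends of the path at B3LYP-D3(BJ)/def2-SVP in the gas phase. The two sides show a reaction energy of -67.2 kcal/mol in electronic energy between the separate, relaxed molecules of the two sides at ωB97M-V/def2-TZVP//B3LYP-D3(BJ)/def2-SVP in the gas phase. The blind forecast of -38.0 kcal/mol for the reaction energy in electronic energy between the separate, relaxed molecules of the two sides at ωB97M-V/def2-TZVP//B3LYP-D3(BJ)/def2-SVP in the gas phase was 29.2 kcal/mol too high.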